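`[CH2:2]=[O+:8][O-:3].Brc1ccc([CH:6]=[CH2:7])cc1>>Brc1ccc([CH:6]2[CH2:2][O:8][O:3][CH2:7]2)cc1`

`[CH2:2]=[O+:8][O-:3].c1csc([CH:6]=[CH2:7])c1>>c1csc([CH:6]2[CH2:2][O:8][O:3][CH2:7]2)c1`

One class holds both reactions shown: taken from left to right as drawn, either one is a 1,3-dipolar cycloaddition of a carbonyl oxide to an alkene.

The left-hand side of each reaction holds the same carbonyl oxide: carbon C2 double-bonded to the central oxygen O8, which carries the positive charge, with the negative charge on the end oxygen O3. Its partner in each case is an alkene, with a terminal methylene carbon C7 double-bonded to C6, and C6 carries one ring group. The right-hand side of each reaction is a single molecule, a saturated five-membered ring made up of C6, C2, O8, O3 and C7, with the two oxygens bonded to each other. Two bonds are new on that side: C2-C6 forms and O3-C7 forms. C2-O8 drops to a single bond, C6-C7 drops to a single bond, and the two formal charges are gone. The one change from member to member is the group on C6. In the 4-bromophenyl member it is a benzene ring with bromine on the carbon opposite the point of attachment. In the 2-thienyl member it is a five-membered ring of four carbons and one sulfur, attached through a carbon next to the sulfur. On both sides of each reaction that group sits directly on C6, one of the atoms whose bonds change; on the right-hand side C6 is the ring carbon between C2 and C7.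

The four numbers rest on the structures optimised in the gas phase; which member has the lower, that is the more negative, reaction energy is said only for differences above 1.0 kcal/mol; a reaction energy is, for both members, the difference between the separate, relaxed molecules of the two sides, left-hand side subtracted from right-hand side; the four reaction energies are electronic energies, computed at B3LYP-D3(BJ)/def2-SVP.

The 4-bromophenyl member's reaction energy in the gas phase amounts to -64.6 kcal/mol, the 2-thienyl member's to -63.0 kcal/mol: the 4-bromophenyl member is lower in reaction energy by 1.6 kcal/mol.

In a conductor-like polarizable continuum model of toluene the 4-bromophenyl member shows a reaction energy of -62.2 kcal/mol, the 2-thienyl member one of -60.8 kcal/mol, so that the 4-bromophenyl member lies 1.4 kcal/mol lower.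

The 2-thienyl member's reaction energy less the 4-bromophenyl member's equals the energy of an exchange on paper, in which the 2-thienyl member's reaction runs forwards and the 4-bromophenyl member's backwards.

From the gas phase to the conductor-like model of toluene, +2.4 kcal/mol is the shift of the 4-bromophenyl member's reaction energy and +2.2 kcal/mol that of the 2-thienyl member's; that takes the difference from +1.6 kcal/mol to +1.4 kcal/mol: a change of 0.2 kcal/mol.

The count for this class covers 196 pairs built from 175 reactions: by size, reaction energies shift by 2.3 kcal/mol in the median and differences change by 0.3 kcal/mol; eight in ten differences change by no more than 0.6 kcal/mol; of 136 pairs with a lower member in the gas phase, that member is still the lower in the conductor-like model of toluene in 130, the other one in none, and the call is too close in 6; that count includes this pair.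

If the pair is a new one of this class, carry the difference in the gas phase over unchanged; eight times out of ten the difference in the conductor-like model of toluene lies within 0.6 kcal/mol of that; of the 136 ranked pairs the ranking survives in 130; the 0.3 kcal/mol of a difference compares with 2.3 kcal/mol for a reaction energy on its own: at least double; agreement between the two settings is counted; the accuracy of the continuum model is a separate matter.

This pair's own difference changes by 0.2 kcal/mol between the two settings, within the rule's 0.6 kcal/mol; the ranking is the same both times: the 4-bromophenyl member lies lower in the gas phase and in the conductor-like model of toluene.

How often such an estimate holds was counted on some computed cases of the class; for further cases it may hold less often.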